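`C=C/[CH:2]=[CH:5]\[CH:7]=[CH:9]/[CH2:4]Cc1ccccc1>>C=C[CH2:2]/[CH:5]=[CH:7]\[CH:9]=[CH:4]\Cc1ccccc1`

`C=C/[CH:2]=[CH:5]\[CH:7]=[CH:9]/[CH2:4]c1ccc(F)cc1>>C=C[CH2:2]/[CH:5]=[CH:7]\[CH:9]=[CH:4]\c1ccc(F)cc1`

Taken from left to right as drawn, the one reaction is a [1,5]-sigmatropic hydrogen shift and so is the other.

One group differs between the two structures: on C4 the benzyl member carries a benzyl group, and the 4-fluorophenyl member carries a 4-fluorophenyl group. Both members carry the same atom labels, and the account of the chain is the same for both. Left-hand side: an open carbon chain with three double bonds in a row, a vinyl end on C2, then C5-C2, then C9-C7, and at the far end a saturated C4 bearing H4 and the changed group. Right-hand side: again an open chain, now with a saturated C2 bearing H4 between the vinyl end and C5, and with double bonds at C7-C5 and C4-C9. Bonds to note: H4-C2 is a new bond on the right, and H4-C4 is lost. C5-C2 drops to a single bond, and so does C9-C7. C7-C5 rises to a double bond, and so does C4-C9. Where the group stands: directly on C4 on both sides, so on an atom whose bonds change. In the benzyl member its methylene carbon is the atom bonded to C4, which puts the phenyl ring one carbon off C4. In the 4-fluorophenyl member a ring carbon is bonded to C4, with the fluorine at the opposite ring position.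

The same structures, optimised at B3LYP-D3(BJ)/def2-SVP, are used for both kinds of energy, and the harmonic frequencies come from that level; either member's reaction energy is a difference between the reactant and the product, each at its lowest located minimum: right-hand side less left-hand side; reaction energies are ranked with their signs, the more negative being the lower, and not ranked at 1.0 kcal/mol or less apart; neither the level nor the medium changes: each number is a reaction energy at B3LYP-D3(BJ)/def2-SVP in the gas phase; each free energy is that of ideal gases at 1 atm and 298.15 K.

In electronic energy the reaction energy of the benzyl member is 6.8 kcal/mol and that of the 4-fluorophenyl member 0.8 kcal/mol: a difference of 6.0 kcal/mol, and the 4-fluorophenyl member lies lower.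

The reaction energies in free energy are 4.7 kcal/mol (the benzyl member) and 0.4 kcal/mol (the 4-fluorophenyl member); the difference comes to 4.3 kcal/mol, and the lower value belongs to the 4-fluorophenyl member.

The difference, the 4-fluorophenyl member's reaction energy less the benzyl member's, is what a formal exchange would cost or give: the 4-fluorophenyl member's reaction forwards together with the benzyl member's backwards.

The benzyl member's reaction energy shifts by -2.1 kcal/mol between electronic energy and free energy; the 4-fluorophenyl member's shifts by -0.4 kcal/mol; with its sign, the difference is -6.0 kcal/mol before and -4.3 kcal/mol after the change, 1.7 kcal/mol apart.

In this class, where 146 pairs of 105 reactions are counted, a pair's difference changes by a median of 0.4 kcal/mol, against 0.4 kcal/mol for a reaction energy alone, both as sizes; in eight pairs out of ten the change is 0.8 kcal/mol or less; for the 81 pairs that can be ranked in electronic energy, the ranking in free energy is the same in 66, reversed in none and too close to call in 15; that count includes this pair.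

If a further pair from the class is to be judged, no correction is applied: the difference in electronic energy is taken over in free energy, and eight times out of ten that misses by 0.8 kcal/mol or less; the lower member stays the lower in 66 of 81 pairs that can be ranked; in this class one reaction energy alone shifts no more than a difference changes: 0.4 kcal/mol against 0.4 kcal/mol in the median; whether the harmonic treatment is right in itself, these counts do not say.

This pair's own difference changes by 1.7 kcal/mol between the two settings, outside the rule's 0.8 kcal/mol; in electronic energy as in free energy, the lower reaction energy belongs to the 4-fluorophenyl member.

How often such an estimate holds was counted on some computed cases of the class; for further cases it may hold less often.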